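The phenyl member: `CO[C:6]([O:9][CH2:1][C:7](c1ccccc1)=[CH2:2])=[S:3]>>CO[C:6](=[O:9])[S:3][CH2:2][C:7](c1ccccc1)=[CH2:1]`. The tert-butyl member: `CO[C:6]([O:9][CH2:1][C:7](C(C)(C)C)=[CH2:2])=[S:3]>>CO[C:6](=[O:9])[S:3][CH2:2][C:7](C(C)(C)C)=[CH2:1]`.

Read from left to right, both reactions drawn here are of one class: each is a [3,3] rearrangement of an O-allylic thiono compound to the S-allylic thiolo compound, drawn as one step.

The single change between the two structures is the group on C7: a phenyl ring in the phenyl member, a tert-butyl group in the tert-butyl member. Each reactant is an O-allylic thiono compound. Its C6 carries a methoxy group, a double bond to S3 and a single bond to O9. O9 is joined to the methylene carbon C1, C1 is joined to C7, and C7 is joined by a double bond to the terminal methylene carbon C2. In both reactions, the S3-C2 bond forms and the O9-C1 bond breaks. C6-O9 rises to a double bond, and S3-C6 drops to a single bond. C1-C7 rises to a double bond, and C7-C2 drops to a single bond. The atoms S3, C6, O9, C1, C7 and C2 form the ring of six reacting atoms. The changed group stands outside this ring, on C7, the atom next to both C1 and C2. In each product, C6 carries the methoxy group, a double bond to O9 and a single bond to S3. S3 is joined to C2, C2 to C7, and C7 by a double bond to C1, with the phenyl or tert-butyl group still on C7.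

At 1.0 kcal/mol or less a gap counts as too close to call; the energies in both media rest on the geometries optimised in the gas phase; both members' barriers are counted from the reactant at its lowest located minimum; electronic energy and the level B3LYP-D3(BJ)/def2-SVP apply to every barrier here.

In the gas phase the barrier is 23.7 kcal/mol for the phenyl member and 25.9 kcal/mol for the tert-butyl member; the gap is 2.2 kcal/mol, and the lower barrier is the phenyl member's.

For the phenyl member the barrier in a conductor-like polarizable continuum model of acetonitrile is 23.1 kcal/mol, for the tert-butyl member it is 23.2 kcal/mol; with 0.1 kcal/mol between the two, the barriers are too close to call.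

With the change of medium the phenyl member's barrier moves by -0.6 kcal/mol and the tert-butyl member's by -2.7 kcal/mol; with its sign, as the tert-butyl member's barrier less the phenyl member's, the gap reads +2.2 kcal/mol and then +0.1 kcal/mol: a move of 2.1 kcal/mol.

Taking the counted pairs of the class together, 155 pairs of 135 reactions, by size, the median move is 1.6 kcal/mol for a barrier and 0.5 kcal/mol for a gap, and eight gaps of ten move by 1.3 kcal/mol or less; 83 of the pairs have a gap that is called in the gas phase: in the conductor-like model of acetonitrile the order is kept in 57 of these, turned round in none and too close to call in 26; the count takes in this pair too.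

Should a further pair of this class come up, the estimate of the gap in the conductor-like model of acetonitrile is the gap in the gas phase, to within 1.3 kcal/mol in eight cases of ten; a barrier by itself moves by 1.6 kcal/mol in the median, at least twice as far as a gap (0.5 kcal/mol); how true the continuum model is lies outside these numbers.

This pair's own move of the gap, 2.1 kcal/mol, lies beyond the 1.3 kcal/mol that covers eight cases of ten; and the order that is called in the gas phase cannot be called in the conductor-like model of acetonitrile.

How often such an estimate holds was counted on some computed cases of the class; for further cases it may hold less often.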